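The bonds first. In `C[C:2](=[O:5])/[CH:1]=[CH:6]\[O:9][SiH2:8]c1c(F)c(F)c(F)c(F)c1F>>C/[C:2]([O:5][SiH2:8]c1c(F)c(F)c(F)c(F)c1F)=[CH:1]/[CH:6]=[O:9]`, O5-Si8 forms and O9-Si8 breaks. That is one bond made and one bond broken, both at Si8. Si8 carries two hydrogens and a pentafluorophenyl ring, and that group stays attached throughout. O9 sits on C6 and O5 sits on C2, with C1 between those two carbons. The chain from O5 to O9 holds five atoms.

The drawing asks for more than the silicon's move. C1-C6 drops to a single bond. O5-C2 drops to a single bond. C2-C1 rises to a double bond. C6-O9 rises to a double bond.

The step drawn here, read from left to right, is a 1,5-shift of a silyl group between the two oxygens of a silyl enol ether of a 1,3-dicarbonyl compound.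

I need the structures next. The saddle point and the minima on both sides were optimised at B3LYP-D3(BJ)/def2-SVP, and I call that the geometry's own level. Every other level here is a single point on those structures. So I have three questions. How high is the saddle point? What does each of the other levels give for it? Where does the product stand against the reactant?

I begin with the height. What follows is electronic energy at B3LYP-D3(BJ)/def2-SVP in the gas phase wherever nothing else is named, with each barrier counted from the reactant at its lowest located minimum. For the step as drawn, the calculation finds a 4.2 kcal/mol barrier in electronic energy above the reactant at its lowest located minimum at B3LYP-D3(BJ)/def2-SVP in the gas phase.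

I go through the other levels by their names. First I keep the basis set and take away the dispersion term. That single point comes to a 4.1 kcal/mol barrier in electronic energy above the reactant at its lowest located minimum at B3LYP/def2-SVP//B3LYP-D3(BJ)/def2-SVP in the gas phase. Now I restore the dispersion term and change the basis set. This time I get a 4.6 kcal/mol barrier in electronic energy above the reactant at its lowest located minimum at B3LYP-D3(BJ)/def2-TZVP//B3LYP-D3(BJ)/def2-SVP in the gas phase. Finally I change to a new functional and a new basis set at once. That final single point yields a 5.5 kcal/mol barrier in electronic energy above the reactant at its lowest located minimum at ωB97X-D/6-311+G(d,p)//B3LYP-D3(BJ)/def2-SVP in the gas phase.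

Now the two sides of the step, in the same order. I start from the geometry's own level, with a reaction energy of 0.5 kcal/mol in electronic energy between the separate, relaxed molecules of the two sides at B3LYP-D3(BJ)/def2-SVP in the gas phase. The first single point brings a reaction energy of 0.6 kcal/mol in electronic energy between the separate, relaxed molecules of the two sides at B3LYP/def2-SVP//B3LYP-D3(BJ)/def2-SVP in the gas phase. The second one brings a reaction energy of 0.8 kcal/mol in electronic energy between the separate, relaxed molecules of the two sides at B3LYP-D3(BJ)/def2-TZVP//B3LYP-D3(BJ)/def2-SVP in the gas phase. The third one brings a reaction energy of 1.2 kcal/mol in electronic energy between the separate, relaxed molecules of the two sides at ωB97X-D/6-311+G(d,p)//B3LYP-D3(BJ)/def2-SVP in the gas phase.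

That leaves the barrier differences, one at a time. What does the dispersion term do to this saddle point?

At B3LYP-D3(BJ)/def2-SVP, in electronic energy, the D3(BJ) dispersion term moves the barrier, counted from the reactant at its lowest located minimum, by 0.0 kcal/mol, which counts as about the same.

Next comes the change of basis set. Set against B3LYP-D3(BJ)/def2-SVP, B3LYP-D3(BJ)/def2-TZVP//B3LYP-D3(BJ)/def2-SVP moves the barrier, counted from the reactant at its lowest located minimum, by 0.4 kcal/mol, which counts as about the same, both in electronic energy in the gas phase.

I finish with the last level on my list. Set against B3LYP-D3(BJ)/def2-SVP, ωB97X-D/6-311+G(d,p)//B3LYP-D3(BJ)/def2-SVP raises the barrier, counted from the reactant at its lowest located minimum, by 1.4 kcal/mol, both in electronic energy in the gas phase.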